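What happens to the allylic group on oxygen in this thiono compound, and where on the way does the transition state lie?

Good question, and we can begin with the drawing alone. The step as drawn is `CC(C)CS[C:3]([O:1][CH2:8][CH:7]=[CH2:9])=[S:5]>>CC(C)CS[C:3](=[O:1])[S:5][CH2:9][CH:7]=[CH2:8]`.

Look at the left side. Three atoms sit on C3: O1, S5 and a second sulfur. S5 is joined to C3 by a double bond and carries nothing else. The second sulfur bears the isobutyl group, and it keeps that group on both sides of the arrow. O1 is joined by single bonds to C3 and to C8. C8 is a methylene carbon joined to C7, and C7 is joined by a double bond to C9, the methylene end of the chain.

Now go to the right side. C9 sits on S5, and O1 carries only C3, by a double bond. So S5-C9 forms and O1-C8 breaks. In the same step C3-O1 rises to a double bond, S5-C3 drops to a single bond, C8-C7 rises to a double bond and C7-C9 drops to a single bond. C8 is now the methylene end of the chain.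

Follow the atoms round, O1, C3, S5, C9, C7, C8, and you have walked the ring of six atoms in which the bonds form and break. In the calculation this ring is a boat at the transition state.

The step drawn here, read from left to right, is a concerted [3,3] rearrangement of an O-allylic thiono compound to the S-allylic thiolo compound.

The path has a single stage.

With the structures read, we can turn to the numbers. Energies are given in electronic energy at B3LYP-D3(BJ)/def2-SVP in the gas phase, unless something else is named, and a barrier is counted from the minimum at the reactant end of the path. The charges are IAO charges and the bond orders are of Wiberg's kind, in the IAO basis.

Keep your eye on S5-C9 and O1-C8 along the path. Once 1% of the stretch of the path in which the bonds change lies behind, the electronic energy at B3LYP-D3(BJ)/def2-SVP in the gas phase has come to 14.7 kcal/mol above the minimum at the reactant end of the path; S5-C9 measures 2.83 Å (bond order 0.05), O1-C8 measures 1.50 Å (0.84).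

Where does the transition state lie? The transition state is reached at 36% of the stretch of the path in which the bonds change.

How far have the bond changes come there? Judged by how far the bond changes have come at the transition state, 43% on average (under 40% early, over 60% late), the transition state is central; the per cent of the stretch says where it lies on the way, which is another measure.

How high is the barrier? The calculation gives a 26.2 kcal/mol barrier above the minimum at the reactant end of the path, in electronic energy at B3LYP-D3(BJ)/def2-SVP in the gas phase, set beside a 31.4 kcal/mol barrier above the minimum at the reactant end of the path, in electronic energy at ωB97M-V/def2-TZVP//B3LYP-D3(BJ)/def2-SVP in the gas phase.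

Now return to S5-C9 and O1-C8 at the saddle point. Once 36% of the stretch of the path in which the bonds change lies behind, the electronic energy at B3LYP-D3(BJ)/def2-SVP in the gas phase has come to 26.2 kcal/mol above the minimum at the reactant end of the path; S5-C9 measures 2.58 Å (bond order 0.31), O1-C8 measures 1.92 Å (0.41).

The path goes on beyond the point at 36% of that stretch: the energy there is still 37.1 kcal/mol above the minimum at the product end of the path. The calculation has a reaction energy between the minima at the two ends of the path, in electronic energy at B3LYP-D3(BJ)/def2-SVP in the gas phase that comes to -10.9 kcal/mol.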